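I start with the drawing: `COc1ccccc1[N+:4]([C-:2](C)[CH:7]=[CH2:1])=[CH2:5]>>COc1ccccc1[N:4]1[C:2](C)=[CH:7][CH2:1][CH2:5]1`. N4 carries an aryl ring, and a methoxy group stands on the ring carbon next to the one bonded to N4. N4 also carries the formal positive charge. C5 is an unsubstituted methylene end, double-bonded to N4. C2 is the other neighbour of N4 in the chain, and it carries the formal negative charge, a methyl group and the vinyl group of C7 and C1. C1 is the terminal carbon of that vinyl group. So the two methylene ends, C5 and C1, are the atoms that meet. I count along the chain from C5 through N4, C2 and C7 to C1 and reach five atoms. The product has a five-membered ring and no formal charge. That settles the bookkeeping. C5-C1 forms. C2-C7 rises to a double bond. C7-C1 drops to a single bond. N4-C5 drops to a single bond. The methyl group stays on C2, and the aryl ring stays on N4.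

As drawn, from left to right, this step is a 1,5-electrocyclisation of a C-vinyl azomethine ylide.

I now turn to the energy of this change. The saddle point and the minima on both sides were optimised at B3LYP-D3(BJ)/def2-SVP, in the gas phase. Every other level is a single point on those geometries. How high is the barrier? And what does each other level do to it? I take these questions in turn. Unless something else is named, barriers are counted from the reactant at its lowest located minimum and given in electronic energy, in the gas phase, at B3LYP-D3(BJ)/def2-SVP.

I begin with the shifts, and the dispersion term comes up straight away. At B3LYP-D3(BJ)/def2-SVP, in electronic energy, the D3(BJ) dispersion term moves the barrier, counted from the reactant at its lowest located minimum, by 0.1 kcal/mol: the two values count as about the same. Next I take the level that shares the basis set of the geometry's own level. With B3LYP-D3(BJ)/def2-SVP as the reference, ωB97X-D/def2-SVP//B3LYP-D3(BJ)/def2-SVP gives a barrier, counted from the reactant at its lowest located minimum, that is 1.7 kcal/mol lower, in electronic energy in the gas phase. Then I take the level that has another basis set as well. With B3LYP-D3(BJ)/def2-SVP as the reference, M06-2X/6-31G(d)//B3LYP-D3(BJ)/def2-SVP gives a barrier, counted from the reactant at its lowest located minimum, that is 1.7 kcal/mol lower, in electronic energy in the gas phase.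

Now I want the barriers themselves, in the same order. The calculation gives a 12.0 kcal/mol barrier at B3LYP-D3(BJ)/def2-SVP in the gas phase, in electronic energy, above the reactant at its lowest located minimum. Next I write down a 12.1 kcal/mol barrier at B3LYP/def2-SVP//B3LYP-D3(BJ)/def2-SVP in the gas phase, in electronic energy, above the reactant at its lowest located minimum. The third value I note is a 10.3 kcal/mol barrier at ωB97X-D/def2-SVP//B3LYP-D3(BJ)/def2-SVP in the gas phase, in electronic energy, above the reactant at its lowest located minimum. I close this list with a 10.3 kcal/mol barrier at M06-2X/6-31G(d)//B3LYP-D3(BJ)/def2-SVP in the gas phase, in electronic energy, above the reactant at its lowest located minimum.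

What about the two ends of the path, the open-chain reactant and the ring? I keep the same order of levels here. For the step as a whole, the computed value is a reaction energy of -39.3 kcal/mol at B3LYP-D3(BJ)/def2-SVP in the gas phase, in electronic energy, between the reactant and the product, each at its lowest located minimum. Next I put down a reaction energy of -39.8 kcal/mol at B3LYP/def2-SVP//B3LYP-D3(BJ)/def2-SVP in the gas phase, in electronic energy, between the reactant and the product, each at its lowest located minimum. The third entry is a reaction energy of -48.0 kcal/mol at ωB97X-D/def2-SVP//B3LYP-D3(BJ)/def2-SVP in the gas phase, in electronic energy, between the reactant and the product, each at its lowest located minimum. I end on a reaction energy of -47.9 kcal/mol at M06-2X/6-31G(d)//B3LYP-D3(BJ)/def2-SVP in the gas phase, in electronic energy, between the reactant and the product, each at its lowest located minimum.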